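`O=[N+]([O-])c1cccc(-[c:1]2[n:10][n:9][cH:2][n:4][n:8]2)c1.C[C:7]#[CH:5]>>C[C:7]1=[CH:5][C@:1]2(c3cccc([N+](=O)[O-])c3)[N:10]=[N:9][C@H:2]1[N:4]=[N:8]2`

`O=[N+]([O-])c1cccc(-[c:1]2[n:10][n:9][cH:2][n:4][n:8]2)c1.[CH:5]#[CH:7]>>O=[N+]([O-])c1cccc([C@@:1]23[N:10]=[N:9][C@@H:2]([N:4]=[N:8]2)[CH:7]=[CH:5]3)c1`

Read from left to right, both reactions drawn here are of one class: each is a Diels-Alder reaction of an azine with an alkyne.

One change between the two structures: C7 carries a methyl group in the methyl member and a hydrogen in the hydrogen member. The azine is the same in both, a tetrazine: a six-membered ring running C1, N10, N9, C2, N4, N8, with its four nitrogens in two adjacent pairs. C1 carries a nitrophenyl ring, with the nitro group meta to the link, and C2 carries a hydrogen. The partner is an alkyne with the triple bond C5-C7: propyne in the methyl member, ethyne in the hydrogen member. C5 is a terminal carbon with one hydrogen in both.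

Two bonds form, C1-C5 and C2-C7, and no bond breaks as drawn. C1 and C2 stand opposite each other in the ring, so the alkyne bridges across it. C5-C7 drops to a double bond. C1-N8, N4-C2, C1-N10 and N9-C2 each drop to a single bond, while N8-N4 and N10-N9 each rise to a double bond.

The changed group sits directly on a reacting atom: C7 is one end of the new bond C2-C7.

Each product is bicyclic, with C1 and C2 as bridgeheads joined by three two-atom bridges: N10-N9, N8-N4 and C5-C7. The nitrophenyl ring stays on C1, and the methyl group or hydrogen stays on C7, next to C2.

All barriers here come from one level, B3LYP-D3(BJ)/def2-SVP, in the gas phase; both members' barriers are counted from the separated molecules; which barrier is the lower is said only for gaps over 1.0 kcal/mol; no structure is optimised anew for the other kind of energy: geometries and harmonic frequencies are those of B3LYP-D3(BJ)/def2-SVP; the free energies are for 298.15 K, each molecule taken as an ideal gas at 1 atm; at the saddle point the two molecules move as one: of two molecules' translation and rotation only one molecule's is left, and the free energy counts that loss where the electronic energy does not.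

The methyl member's barrier stands at 14.1 kcal/mol and the hydrogen member's at 13.9 kcal/mol in electronic energy, a gap of 0.2 kcal/mol: too close to call.

For the methyl member the barrier in free energy is 27.1 kcal/mol, for the hydrogen member it is 25.6 kcal/mol: the two lie 1.5 kcal/mol apart, and the hydrogen member has the lower barrier.

Between electronic energy and free energy the two barriers move by +13.0 kcal/mol (the methyl member) and +11.7 kcal/mol (the hydrogen member); the gap between the two, counted as the hydrogen member's barrier less the methyl member's, changes from -0.2 kcal/mol to -1.5 kcal/mol, by 1.3 kcal/mol.

Over 150 counted pairs, made of 119 reactions of this class, barriers move by 13.5 kcal/mol in the median, gaps by 1.1 kcal/mol, each taken without its sign; in eight of ten pairs the gap moves by 1.7 kcal/mol at most; 74 of the pairs have a gap that is called in electronic energy: in free energy the order is kept in 43 of these, turned round in 1 and too close to call in 30; this pair is among those counted.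

Should a further pair of this class come up, take the gap in electronic energy as the estimate of the gap in free energy, usually to within 1.7 kcal/mol; a single barrier is another matter: its median move, 13.5 kcal/mol, is at least twice the gap's, 1.1 kcal/mol; these numbers leave aside how near the harmonic treatment comes to the truth.

With 1.3 kcal/mol, the move of this pair's gap lies within the allowance of 1.7 kcal/mol; and an order that cannot be called in electronic energy is called in free energy: the lower barrier is the hydrogen member's.

How often such an estimate holds was counted on some computed cases of the class; for further cases it may hold less often.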